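`C[C:8]1=[C:9](c2cccc(F)c2)[C@@H:3]2CC[C@H:6]1[C:7]2=[O:2]>>C[C:8]1=[CH:6]CC[CH:3]=[C:9]1c1cccc(F)c1.[C-:7]#[O+:2]`

`C[C:8]1=[C:9](C2CCC2)[C@H:3]2CC[C@@H:6]1[C:7]2=[O:2]>>C[C:8]1=[CH:6]CC[CH:3]=[C:9]1C1CCC1.[C-:7]#[O+:2]`

The two reactions shown share their class: either one, taken from left to right as drawn, is a cheletropic loss of carbon monoxide from a cyclic ketone to a diene.

The single change between the two structures is the group on C9: a 3-fluorophenyl group in the 3-fluorophenyl member, a cyclobutyl group in the cyclobutyl member. On the left-hand side of each reaction stands one molecule, a bicyclic ketone. Its carbon skeleton contains a six-membered ring, and a carbonyl bridge spans that ring. The bridge is C7, which carries O2 and is bonded to C3 and C6; these two ring atoms are separated by two methylene carbons along one path and by C9 and C8 along the other. On the right-hand side stand two molecules: a cyclic diene and carbon monoxide, which consists of C7 and O2.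

The bond changes are the same in both members. Two bonds break, C3-C7 and C6-C7, and no bond appears between atoms that are unbonded on the left-hand side. C3-C9 rises to a double bond, and so does C8-C6, while C9-C8 drops to a single bond. C7-O2 is drawn double on the left-hand side and triple on the right-hand side, with a formal negative charge on C7 and a formal positive charge on O2.

The varied group sits on C9 on each side, and C9 is itself an atom whose bonds change. On the left-hand side, C9 is doubly bonded to C8 and singly bonded to C3, the bridgehead that holds C7. On the right-hand side, C9 is doubly bonded to C3 and singly bonded to C8, as an inner carbon of the diene.

A reaction energy is, for both members, the difference between the separate, relaxed molecules of the two sides, left-hand side subtracted from right-hand side; lower means more negative or less positive, and a lower member is named only where the two differ by more than 1.0 kcal/mol; structures are not part of the comparison: reactants and products are the gas-phase ones in both media; what is compared throughout is the electronic reaction energy at B3LYP-D3(BJ)/def2-SVP.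

In the gas phase the 3-fluorophenyl member shows a reaction energy of 14.1 kcal/mol, the cyclobutyl member one of 13.2 kcal/mol; the two differ by 0.9 kcal/mol: too close to call.

The 3-fluorophenyl member has a reaction energy of 16.6 kcal/mol in a conductor-like polarizable continuum model of acetonitrile, the cyclobutyl member one of 15.5 kcal/mol; the difference comes to 1.1 kcal/mol, and the lower value belongs to the cyclobutyl member.

On paper, the cyclobutyl member's reaction forwards and the 3-fluorophenyl member's backwards add up to an exchange, whose energy is the cyclobutyl member's reaction energy less the 3-fluorophenyl member's.

On going from the gas phase to the conductor-like model of acetonitrile the reaction energy of the 3-fluorophenyl member shifts by +2.5 kcal/mol, the one of the cyclobutyl member by +2.3 kcal/mol; the difference was -0.9 kcal/mol and becomes -1.1 kcal/mol: a change of 0.2 kcal/mol.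

For this class the count runs over 320 pairs, which draw on 264 reactions: signs aside, the median is 2.3 kcal/mol for a reaction energy's shift and 0.4 kcal/mol for a difference's change, and 0.9 kcal/mol bounds the change in eight pairs out of ten; a lower member is named in the gas phase in 192 pairs; in the conductor-like model of acetonitrile that member stays lower in 175, gives way in none, and the call is too close in 17; this pair was itself counted.

If the pair is a new one of this class, the difference in the conductor-like model of acetonitrile can be put equal to the one in the gas phase, a rule that is off by 0.9 kcal/mol or less eight times out of ten; in 175 of the 192 ranked pairs the lower member stays the same; the 0.4 kcal/mol of a difference compares with 2.3 kcal/mol for a reaction energy on its own: at least double; the 0.9 kcal/mol reflects how the differences scatter, not how accurate the continuum model is.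

Carried over unchanged, this pair's difference would be off by 0.2 kcal/mol, within the 0.9 kcal/mol allowed; the call is too close in the gas phase; in the conductor-like model of acetonitrile the lower reaction energy belongs to the cyclobutyl member.

How often such an estimate holds was counted on some computed cases of the class; for further cases it may hold less often.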